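In `C[C:5]#[C:9]C.CC(C)(C)[S:6][OH:7]>>CC(C)(C)[S@:6](/[C:9](C)=[CH:5]/C)=[O:7]`, two bonds have to be made, C5-H7 and C9-S6, and one has to be broken, O7-H7. C5-C9 is drawn as a triple bond on the left and as a double bond on the right, and S6-O7 goes from a single to a double bond. H7 leaves O7 and ends on C5, S6 ends on C9, and O7 stays bonded to S6 alone. Each alkyne carbon keeps its methyl group, and the tert-butyl group stays on S6. As drawn, from left to right, this step is a syn addition of a sulfenic acid to an alkyne over five centres, giving the vinyl sulfoxide.

The saddle point and the minima on both sides were optimised at B3LYP-D3(BJ)/def2-SVP, and every other level below is a single point on those geometries. How high does the saddle point stand above the two reactants? What energy separates the two sides of the step? And how far do these two numbers differ from level to level?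

The setting, unless another is named: electronic energy, B3LYP-D3(BJ)/def2-SVP, the gas phase, with a barrier measured from the separated molecules. The climb to the saddle point comes out as a barrier of 11.3 kcal/mol in electronic energy above the separated molecules at B3LYP-D3(BJ)/def2-SVP in the gas phase. Between the two sides of the step, the calculation finds a reaction energy of -23.1 kcal/mol in electronic energy between the separate, relaxed molecules of the two sides at B3LYP-D3(BJ)/def2-SVP in the gas phase.

What do the numbers become when the functional stays and the basis set is exchanged? On those geometries the calculation yields a barrier of 11.1 kcal/mol in electronic energy above the separated molecules at B3LYP-D3(BJ)/6-31G(d)//B3LYP-D3(BJ)/def2-SVP in the gas phase. For the step as a whole it yields a reaction energy of -27.5 kcal/mol in electronic energy between the separate, relaxed molecules of the two sides at B3LYP-D3(BJ)/6-31G(d)//B3LYP-D3(BJ)/def2-SVP in the gas phase. In electronic energy in the gas phase, the change from B3LYP-D3(BJ)/def2-SVP to B3LYP-D3(BJ)/6-31G(d)//B3LYP-D3(BJ)/def2-SVP moves the barrier, counted from the separated molecules, by 0.2 kcal/mol: the two values count as about the same.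

And when the basis set stays and the functional is exchanged? The saddle point now stands at a barrier of 9.4 kcal/mol in electronic energy above the separated molecules at PBE0-D3(BJ)/def2-SVP//B3LYP-D3(BJ)/def2-SVP in the gas phase. The two sides of the step are separated by a reaction energy of -27.0 kcal/mol in electronic energy between the separate, relaxed molecules of the two sides at PBE0-D3(BJ)/def2-SVP//B3LYP-D3(BJ)/def2-SVP in the gas phase. In electronic energy in the gas phase, the change from B3LYP-D3(BJ)/def2-SVP to PBE0-D3(BJ)/def2-SVP//B3LYP-D3(BJ)/def2-SVP lowers the barrier, counted from the separated molecules, by 1.9 kcal/mol.

One level remains, and it differs from the level of the geometry in both functional and basis set. What does it give on the same geometries? The climb is computed as a barrier of 20.4 kcal/mol in electronic energy above the separated molecules at M06-2X/6-311+G(d,p)//B3LYP-D3(BJ)/def2-SVP in the gas phase. Across the whole step there is a reaction energy of -16.7 kcal/mol in electronic energy between the separate, relaxed molecules of the two sides at M06-2X/6-311+G(d,p)//B3LYP-D3(BJ)/def2-SVP in the gas phase. In electronic energy in the gas phase, the change from B3LYP-D3(BJ)/def2-SVP to M06-2X/6-311+G(d,p)//B3LYP-D3(BJ)/def2-SVP raises the barrier, counted from the separated molecules, by 9.1 kcal/mol. Outside that comparison, ωB97M-V/def2-TZVP, which benchmarks usually find more accurate, gives this step a barrier of 17.7 kcal/mol and a reaction energy of -26.4 kcal/mol on the same geometries.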